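`CC/[CH:4]=[N+:5](/C)[CH2-:2].CCO[C:7]#[CH:8]>>CCO[C:7]1=[CH:8][C@H:4](CC)[N:5](C)[CH2:2]1`

`C=C/[CH:4]=[N+:5](/C)[CH2-:2].CCO[C:7]#[CH:8]>>C=C[C@H:4]1[N:5](C)[CH2:2][C:7](OCC)=[CH:8]1`

One class holds both reactions shown: taken from left to right as drawn, either one is a 1,3-dipolar cycloaddition of an azomethine ylide to an alkyne.

One group differs and nothing else: C4 bears an ethyl group in the ethyl member and a vinyl group in the vinyl member. Left-hand side, both members: two separate molecules. One is the open-chain azomethine ylide, with the chain C2, N5, C4. C2 is a methylene end carrying the formal negative charge, N5 carries a methyl group and the formal positive charge, and C4-N5 is drawn double. The other is the alkyne, with an ethoxy group on C7, a hydrogen on C8, and C8-C7 drawn triple. Right-hand side, both members: one molecule, a five-membered ring of C4, N5, C2, C7 and C8, with no formal charges. The new bonds are the same in both: C4-C8 forms and C2-C7 forms. No bond between labelled atoms is lost outright. C4-N5 drops to a single bond, and C8-C7 is drawn double in the ring. The changed group sits directly on C4 on each side, so it stands on an atom whose bonds change. On the left, C4 is the carbon end of the double bond to N5; on the right, it is the ring carbon bonded to N5 and C8.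

For both members the reaction energy is taken between the separate, relaxed molecules of the two sides, right-hand side less left-hand side; reactants and products keep the structures optimised at B3LYP-D3(BJ)/def2-SVP, at whichever level their energy is computed; the four reaction energies are electronic energies, computed for the gas phase; a difference of 1.0 kcal/mol or less is too close to call; above that, the lower reaction energy is the more negative or less positive one.

At B3LYP-D3(BJ)/def2-SVP the reaction energy of the ethyl member is -94.8 kcal/mol and that of the vinyl member -87.0 kcal/mol: the ethyl member is lower in reaction energy by 7.8 kcal/mol.

For the reaction energy at B3LYP-D3(BJ)/def2-TZVP the calculation returns -86.5 kcal/mol for the ethyl member and -80.1 kcal/mol for the vinyl member; the ethyl member's reaction energy is the lower of the two, by 6.4 kcal/mol.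

On paper, the vinyl member's reaction forwards and the ethyl member's backwards add up to an exchange, whose energy is the vinyl member's reaction energy less the ethyl member's.

As the level changes, the ethyl member's reaction energy shifts by +8.3 kcal/mol, the vinyl member's by +6.9 kcal/mol: the difference goes from +7.8 kcal/mol to +6.4 kcal/mol, a change of 1.4 kcal/mol.

The count for this class covers 876 pairs built from 582 reactions: by size, reaction energies shift by 7.4 kcal/mol in the median and differences change by 0.4 kcal/mol; eight in ten differences change by no more than 0.9 kcal/mol; ranking is possible at B3LYP-D3(BJ)/def2-SVP for 763 pairs: at B3LYP-D3(BJ)/def2-TZVP the ranking comes out the same in 738, opposite in none, too close to call in 25; the pairs counted for the class include this pair.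

For a pair of the class that was not counted, estimate the difference at B3LYP-D3(BJ)/def2-TZVP by the one at B3LYP-D3(BJ)/def2-SVP; eight times out of ten the two lie within 0.9 kcal/mol; the ranking is kept in 738 of 763 ranked pairs; one reaction energy alone shifts by 7.4 kcal/mol in the median, at least double the 0.4 kcal/mol of a difference; the accuracy of either level is not what these counts test.

This pair: a change of 1.4 kcal/mol in the difference, outside the 0.9 kcal/mol that covers eight pairs in ten; the ranking is the same both times: the ethyl member lies lower at B3LYP-D3(BJ)/def2-SVP and at B3LYP-D3(BJ)/def2-TZVP.

How often such an estimate holds was counted on some computed cases of the class; for further cases it may hold less often.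

On the same geometries the more reliable ωB97M-V/def2-TZVP gives reaction energies of -96.5 kcal/mol for the ethyl member and -92.9 kcal/mol for the vinyl member.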